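`C[C@@H:5]1[CH:2]=[C:8](OC(F)(F)F)[O:3]1`

The bonds on the board today are O3-C5, O3-C8, C2-C5 and C8-C2, and here is the step that changes them: `C[C@@H:5]1[CH:2]=[C:8](OC(F)(F)F)[O:3]1>>C/[CH:5]=[CH:2]/[C:8](OC(F)(F)F)=[O:3]`. Read it with me. O3-C5 breaks. O3-C8 rises to a double bond, C2-C5 rises to a double bond, and C8-C2 drops to a single bond. Which atoms carry the substituents? The methyl group stands on C5 and the trifluoromethoxy group on C8. Now count the ring in the reactant: it has four atoms, three carbons and one oxygen. As drawn, from left to right, this step is a four-electron ring opening of a 2H-oxete.

So what do you want to know about this step? How high is its barrier, and from where do you count it? And what happens to that number when you change the level of theory? Let me fix the convention before any number appears. Unless something else is named, an energy here is an electronic energy at ωB97M-V/def2-TZVP on geometries from B3LYP-D3(BJ)/def2-SVP in the gas phase, and a barrier is counted from the reactant at its lowest located minimum. For this step the calculation finds a barrier in electronic energy above the reactant at its lowest located minimum at ωB97M-V/def2-TZVP//B3LYP-D3(BJ)/def2-SVP in the gas phase that comes to 20.5 kcal/mol.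

Is that the one number you can quote for this saddle point? Look at the start of the count. The minimum at the reactant end of the path is a starting point of its own, and from there the saddle point carries a barrier in electronic energy above the minimum at the reactant end of the path at ωB97M-V/def2-TZVP//B3LYP-D3(BJ)/def2-SVP in the gas phase that comes to 19.6 kcal/mol.

Now hold the geometries still and swap the level. What does each one give? On the geometries optimised at B3LYP-D3(BJ)/def2-SVP, the saddle point's and those of the minima on both sides, the barrier in electronic energy above the reactant at its lowest located minimum in the gas phase comes to 18.3 kcal/mol at B3LYP-D3(BJ)/def2-SVP, 17.7 kcal/mol at B3LYP-D3(BJ)/6-31G(d), 16.3 kcal/mol at B3LYP-D3(BJ)/def2-TZVP, 20.5 kcal/mol at ωB97X-D/6-311+G(d,p) and 20.5 kcal/mol at ωB97M-V/def2-TZVP. Next, set each beside the level that the geometries came from. Which way does the barrier move? For the first comparison, in electronic energy in the gas phase, the change from B3LYP-D3(BJ)/def2-SVP to B3LYP-D3(BJ)/6-31G(d)//B3LYP-D3(BJ)/def2-SVP moves the barrier, counted from the reactant at its lowest located minimum, by 0.6 kcal/mol, which counts as about the same. For the second, in electronic energy in the gas phase, the change from B3LYP-D3(BJ)/def2-SVP to B3LYP-D3(BJ)/def2-TZVP//B3LYP-D3(BJ)/def2-SVP lowers the barrier, counted from the reactant at its lowest located minimum, by 2.0 kcal/mol. For the third, in electronic energy in the gas phase, the change from B3LYP-D3(BJ)/def2-SVP to ωB97X-D/6-311+G(d,p)//B3LYP-D3(BJ)/def2-SVP raises the barrier, counted from the reactant at its lowest located minimum, by 2.2 kcal/mol.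

Where does the step lead? The ring has opened to the chain `C/C=C/C(=O)OC(F)(F)F`. Now the energy of the whole step. The step has a reaction energy in electronic energy between the minima at the two ends of the path at B3LYP-D3(BJ)/def2-SVP in the gas phase that comes to -42.2 kcal/mol. It also has a reaction energy in electronic energy between the minima at the two ends of the path at ωB97M-V/def2-TZVP//B3LYP-D3(BJ)/def2-SVP in the gas phase that comes to -38.7 kcal/mol.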